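`C[C@:1]1(F)[CH:5]=[CH:9][O:3]1`

Groups first, straight off the drawing: C1 carries a methyl group and a fluorine, C5 and C9 carry one hydrogen each, and O3 carries nothing beyond its two ring bonds. The reaction as drawn: `C[C@:1]1(F)[CH:5]=[CH:9][O:3]1>>C/[C:1](F)=[CH:5]\[CH:9]=[O:3]`. The step drawn here, read from left to right, is a four-electron ring opening of a 2H-oxete.

The reactant is a four-membered ring made of C1, C5, C9 and O3, with one double bond in it, between C5 and C9. O3 bridges C1 and C9, which puts the oxygen directly on one end of that double bond. C1 is the saturated ring carbon, and it has four different neighbours: the methyl group, the fluorine, O3 and C5. It is a stereocentre as drawn, and the drawing gives it one configuration.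

One bond breaks: O3-C1, and the ring opens there. Every other change is a change of order along the chain C1, C5, C9, O3, with no bond between a new pair of atoms. C5-C1 rises to a double bond, C9-C5 drops to a single bond, and O3-C9 rises to a double bond.

New in the product are an aldehyde group and a carbon-carbon double bond. O3 is now a terminal carbonyl oxygen on C9, which still bears its hydrogen. C1 now bears the methyl group and the fluorine on the new double bond and is no longer a stereocentre. As drawn, the methyl group stands cis to C9 across that double bond.

On geometries from B3LYP-D3(BJ)/def2-SVP throughout: electronic energies in the gas phase, with barriers from the reactant at its lowest located minimum. 25.7 kcal/mol at M06-2X/def2-TZVP, 23.0 kcal/mol at ωB97M-V/def2-TZVP: this step's barrier moves by -2.7 kcal/mol between the two. Of its class 206 steps are computed alike: for them that move has a median of -2.7 kcal/mol, and eight of ten lie between -3.1 kcal/mol and -2.3 kcal/mol: this step lies inside that span. For a next step of this class computed alike: add the class's median to the barrier at M06-2X/def2-TZVP and allow for 0.4 kcal/mol: so near the sum came to the barrier at ωB97M-V/def2-TZVP in eight of ten or more of these steps. Held against this step: the sum, 23.0 kcal/mol, lies 0.0 kcal/mol from the barrier at ωB97M-V/def2-TZVP, 23.0 kcal/mol: inside the allowance.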